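How high is the barrier of this step, and what does that word mean?

Look at the drawing first: `CC(C)/[CH:9]=[S+:1]/[O-:4].C[C:8](C)=[CH:2]C(F)F>>CC(C)[C@@H:9]1[S:1][O:4][C:8](C)(C)[C@H:2]1C(F)F`. C9 carries an isopropyl group and a hydrogen, and it is double-bonded to S1, which bears O4. S1 has a formal positive charge and O4 a formal negative one. In the other molecule C2 and C8 share a double bond. C8 carries two methyl groups, while C2 carries a hydrogen and a difluoromethyl group. The new bonds are C9-C2 and O4-C8, and they close a ring of five atoms: C9, S1, O4, C8 and C2. C9-S1 drops to a single bond, and C2-C8 drops to a single bond.

As drawn, from left to right, this step is a 1,3-dipolar cycloaddition of a sulfine (a thiocarbonyl oxide) to an alkene.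

Before any number comes in, here is what a blind forecast made of the drawing. The forecaster reasoned from the structures alone that the two methyl groups on C8 and the difluoromethyl group on C2 would polarise the alkene to suit the sulfine, and that this should keep the barrier down. The groups on C8, C9 and C2 were expected to push the barrier back up. The forecaster argued that two sigma bonds in place of two pi bonds should be strongly favourable. A weak sulfur-oxygen single bond and the groups on the ring were expected to trim that gain.

The word barrier needs a convention before it means anything. The level is ωB97M-V/def2-TZVP//B3LYP-D3(BJ)/def2-SVP in the gas phase and the energies are given in electronic energy, unless something else is named; a barrier is counted from the separated molecules. In the calculation the step has a barrier in electronic energy above the separated molecules at ωB97M-V/def2-TZVP//B3LYP-D3(BJ)/def2-SVP in the gas phase that comes to 16.1 kcal/mol. The blind forecast of 18.0 kcal/mol for the barrier in electronic energy above the separated molecules at ωB97M-V/def2-TZVP//B3LYP-D3(BJ)/def2-SVP in the gas phase lies 1.9 kcal/mol over the calculated value and counts as a hit.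

Now keep the structures and change only the method. Keeping the structures of the saddle point and of the minima on both sides as B3LYP-D3(BJ)/def2-SVP gave them, the barrier in electronic energy above the separated molecules in the gas phase is 4.1 kcal/mol at B3LYP-D3(BJ)/def2-SVP, 16.9 kcal/mol at B3LYP/6-31G(d), 7.5 kcal/mol at M06-2X/6-31G(d), 9.5 kcal/mol at ωB97X-D/def2-SVP and 16.1 kcal/mol at ωB97M-V/def2-TZVP. Three of these values can be read as shifts. Taking them in turn, set against B3LYP-D3(BJ)/def2-SVP, B3LYP/6-31G(d)//B3LYP-D3(BJ)/def2-SVP raises the barrier, counted from the separated molecules, by 12.8 kcal/mol, both in electronic energy in the gas phase. Next, set against B3LYP-D3(BJ)/def2-SVP, M06-2X/6-31G(d)//B3LYP-D3(BJ)/def2-SVP raises the barrier, counted from the separated molecules, by 3.4 kcal/mol, both in electronic energy in the gas phase. Last, set against B3LYP-D3(BJ)/def2-SVP, ωB97X-D/def2-SVP//B3LYP-D3(BJ)/def2-SVP raises the barrier, counted from the separated molecules, by 5.4 kcal/mol, both in electronic energy in the gas phase.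

Where does the step lead? The calculation gives a reaction energy of -30.3 kcal/mol in electronic energy between the minima at the two ends of the path at ωB97M-V/def2-TZVP//B3LYP-D3(BJ)/def2-SVP in the gas phase. The path also carries a reaction energy of -34.2 kcal/mol in electronic energy between the minima at the two ends of the path at B3LYP-D3(BJ)/def2-SVP in the gas phase. The step has a reaction energy of -39.5 kcal/mol in electronic energy between the separate, relaxed molecules of the two sides at ωB97M-V/def2-TZVP//B3LYP-D3(BJ)/def2-SVP in the gas phase. The blind forecast of -37.0 kcal/mol for the reaction energy in electronic energy between the separate, relaxed molecules of the two sides at ωB97M-V/def2-TZVP//B3LYP-D3(BJ)/def2-SVP in the gas phase lies 2.5 kcal/mol over the calculated value.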